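The trimethylsiloxy member: `CO[C@@H:3]1[C:2](=O)[CH:9]=[C:1]1O[Si](C)(C)C>>CO/[CH:3]=[C:1](/O[Si](C)(C)C)[CH:9]=[C:2]=O`. The phenoxy member: `CO[C@@H:3]1[C:2](=O)[CH:9]=[C:1]1Oc1ccccc1>>CO/[CH:3]=[C:1](/Oc1ccccc1)[CH:9]=[C:2]=O`. Read from left to right, both reactions drawn here are of one class: each is an electrocyclic ring opening of a cyclobutenone to a vinylketene.

The single change between the two structures is the group on C1: a trimethylsiloxy group in the trimethylsiloxy member, a phenoxy group in the phenoxy member. Each group is joined to C1 through its oxygen, and the rest of the two drawings is identical. Each reactant is a four-membered carbon ring holding a ketone and one ring double bond. Reading round the ring, C2 is the carbonyl carbon, C9 carries one hydrogen and is double-bonded to C1, C1 carries the varied group, and C3 carries one hydrogen and a methoxy group and closes the ring to C2.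

Both members make the same bond changes. C2-C3 breaks, and the ring opens. C1-C3 rises to a double bond, C9-C1 drops to a single bond, and C2-C9 rises to a double bond. The varied group sits on neither end of the breaking bond: its carbon, C1, is next to C3, and both ring bonds of C1 change order. Each product is an open chain. C2 keeps its oxygen and ends as the ketene carbon, with the methoxy group on C3 at the far end of the chain and the varied group still on C1.

Both members' barriers are counted from the reactant at its lowest located minimum; which barrier is the lower is said only for gaps over 1.0 kcal/mol; the numbers compared are electronic energies at B3LYP-D3(BJ)/def2-SVP; the geometries come from the gas phase for both media. In the gas phase the barrier is 35.2 kcal/mol for the trimethylsiloxy member and 30.9 kcal/mol for the phenoxy member; between the two lies a gap of 4.3 kcal/mol, the phenoxy member being the lower. In a conductor-like polarizable continuum model of toluene the calculation gives 35.3 kcal/mol for the trimethylsiloxy member and 31.2 kcal/mol for the phenoxy member, a gap of 4.1 kcal/mol with the phenoxy member as the lower. The barriers move by +0.1 kcal/mol for the trimethylsiloxy member and by +0.3 kcal/mol for the phenoxy member between the gas phase and the conductor-like model of toluene; the gap, the phenoxy member's barrier less the trimethylsiloxy member's, goes from -4.3 kcal/mol to -4.1 kcal/mol: a move of 0.2 kcal/mol. With 350 pairs of 307 reactions of this class counted, the median size of a barrier's move is 0.8 kcal/mol, that of a gap's move 0.2 kcal/mol; 0.4 kcal/mol or less holds for eight of ten gaps; of the 237 pairs whose gap is called in the gas phase, the order is kept in the conductor-like model of toluene by 224, turned round by none and too close to call for 13; the count holds this pair too. Turning to a further pair of the class, the gap in the conductor-like model of toluene is estimated as the gap in the gas phase, plus or minus 0.4 kcal/mol in eight cases of ten; a barrier by itself moves by 0.8 kcal/mol in the median, at least twice as far as a gap (0.2 kcal/mol); the 0.4 kcal/mol comes from the spread of the gaps' moves and holds nothing of the error of the continuum model. This pair's own move of the gap, 0.2 kcal/mol, lies within the 0.4 kcal/mol of eight in ten; the order of the two holds, with the phenoxy member the lower in the gas phase as in the conductor-like model of toluene.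

How often such an estimate holds was counted on some computed cases of the class; for further cases it may hold less often.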